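`N#Cc1cc[c:2](-[c:1]2[n:3][o:9][c:5](=O)[o:7]2)cc1>>N#Cc1cc[c:2]([N:3]=[C:1]=[O:7])cc1.O=[C:5]=[O:9]`

`COc1cc[c:2](-[c:1]2[n:3][o:9][c:5](=O)[o:7]2)cc1>>COc1cc[c:2]([N:3]=[C:1]=[O:7])cc1.O=[C:5]=[O:9]`

As drawn, from left to right, either reaction is a loss of carbon dioxide from a dioxazolone to an isocyanate (the Lossen type).

Same in both: a five-membered dioxazolone ring attached to a para-disubstituted benzene ring. Note to self on connectivity: C1 is bonded to the aryl carbon C2, to N3 and to O7; N3 is bonded to O9, O9 to C5, and C5 to O7. C5 also carries the carbonyl oxygen outside the ring. The bond changes are identical in the two reactions. One bond forms, C2-N3, and three break: C2-C1, N3-O9 and C5-O7. The aryl group therefore ends up on N3 instead of C1. C1-O7 rises to a double bond, and so does O9-C5. The one group that changes is the para substituent: a cyano group in the 4-cyanophenyl member and a methoxy group in the 4-methoxyphenyl member. It stands on the ring carbon opposite C2, three ring bonds away from that atom, so it is neither on an atom that gains or loses a bond nor next to one. Products: an aryl isocyanate, with C2 on N3 and the chain N3, C1, O7, still carrying its para group; and carbon dioxide, built from C5, O9 and the old carbonyl oxygen.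

Every barrier below is computed at B3LYP-D3(BJ)/def2-SVP in the gas phase; the zero of both barriers is the reactant at its lowest located minimum; gaps of 1.0 kcal/mol or less are left uncalled; both kinds of energy rest on the geometries computed at B3LYP-D3(BJ)/def2-SVP, and the harmonic frequencies are computed there too; the zero-point-corrected energy is the electronic energy plus the zero-point energy of the harmonic vibrations.

In electronic energy the barrier is 42.6 kcal/mol for the 4-cyanophenyl member and 41.5 kcal/mol for the 4-methoxyphenyl member, a gap of 1.1 kcal/mol with the 4-methoxyphenyl member as the lower.

In the zero-point-corrected energy one finds a barrier of 39.3 kcal/mol for the 4-cyanophenyl member and of 38.3 kcal/mol for the 4-methoxyphenyl member, a gap of 1.0 kcal/mol: too close to call.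

The 4-cyanophenyl member's barrier moves by -3.3 kcal/mol from electronic energy to the zero-point-corrected energy, the 4-methoxyphenyl member's by -3.2 kcal/mol; the gap between the two, counted as the 4-methoxyphenyl member's barrier less the 4-cyanophenyl member's, changes from -1.1 kcal/mol to -1.0 kcal/mol, by 0.1 kcal/mol.

With 269 pairs of 190 reactions of this class counted, by size, the median move is 3.2 kcal/mol for a barrier and 0.1 kcal/mol for a gap, and eight gaps of ten move by 0.1 kcal/mol or less; counted over the 63 pairs whose gap is called in electronic energy: the same order in the zero-point-corrected energy in 55, the other order in none, too close to call in 8; this pair is among those counted.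

If a further pair of this class is in question, take the gap in electronic energy as the estimate of the gap in the zero-point-corrected energy, usually to within 0.1 kcal/mol; a barrier by itself moves by 3.2 kcal/mol in the median, at least twice as far as a gap (0.1 kcal/mol); none of these numbers says how accurate the harmonic treatment is.

This pair's gap moves by 0.1 kcal/mol, within the allowance of 0.1 kcal/mol; the pair's order, called in electronic energy, comes too close to call in the zero-point-corrected energy.

How often such an estimate holds was counted on some computed cases of the class; for further cases it may hold less often.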